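On seeing the structures, the forecaster thought of a ring closure in one act, in which a chain of four carbons adds across a carbon-carbon double bond. Partner A is `[CH2:9]=[CH:6]/[CH:2]=[CH:8]/Cl`, which bears C2, C6, C8 and C9, and partner B is `CC(=O)/[CH:5]=[CH:4]/Cl`, which bears C4 and C5. In the drawn product C9-C5 and C8-C4 are new bonds, and they close a six-membered ring. C8 carries a chlorine atom, C4 carries another, C5 sits next to the acetyl group, and C9 is an unsubstituted methylene end.

How high did the forecaster put the climb? The forecaster reasoned that the acetyl group would pull electron density out of the double bond of the two-carbon component and so make the addition feasible. It reasoned further that the two chlorine atoms would each blunt the match between the components, and that the chlorine on the end of the four-carbon chain would cost something in the arrangement needed for ring closure. The barrier was therefore expected to lie a little above that of an acetyl-bearing alkene meeting a bare four-carbon chain.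

What did it think of the two new bonds? The forecaster judged that they would be unequal at the saddle point. The bond between the two chlorine-bearing carbons was expected to be the longer one, since the forecaster thought the chlorine-bearing chain end the poorer donor end. The bond from the methylene end to the carbon beside the carbonyl group was expected to be clearly the shorter one, since the forecaster thought the methylene end the better donor.

Where on the path would the saddle point stand? The forecaster argued that both new bonds would still be longer than finished single bonds while the double bonds would be only partly reorganised. It reasoned that the transition state should therefore lie midway.

Now to the calculation, beginning with the geometry. The reacting atoms form a ring of six atoms in an exo arrangement, with the acetyl carbonyl group s-cis to the C5-C4 double bond, and the path has a single stage. The optimised saddle point, marked by a single imaginary frequency of 501i cm-1, has C9-C5 measuring 2.33 Å at the transition state. The forecast of 2.15 Å for C9-C5 is 0.18 Å shorter than the calculated value. For reference, the same contact ends as C9-C5 measuring 1.55 Å at the product end of the path.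

The other new bond joins the two chlorine-bearing carbons. The computed structure shows C8-C4 measuring 2.14 Å at the transition state. On this distance, the forecast of 2.45 Å for C8-C4 is 0.31 Å longer than the calculated value. Side by side, C8-C4 at the transition state, 2.14 Å, is shorter than C9-C5, 2.33 Å. In the vibration that carries the system over the saddle, C8-C4 makes up 58% of the stretching of the two forming bonds in the imaginary mode.

How much does the climb cost? A convention comes before the number: energies are given in electronic energy at ωB97M-V/def2-TZVP//B3LYP-D3(BJ)/def2-SVP in the gas phase, unless something else is named, and a barrier is counted from the separated molecules. The calculation arrives at a barrier in electronic energy above the separated molecules at ωB97M-V/def2-TZVP//B3LYP-D3(BJ)/def2-SVP in the gas phase that comes to 17.6 kcal/mol. As to that height, the blind forecast of 23.0 kcal/mol for the barrier in electronic energy above the separated molecules at ωB97M-V/def2-TZVP//B3LYP-D3(BJ)/def2-SVP in the gas phase lies 5.4 kcal/mol over the calculated value. The ring closure as a whole comes with a reaction energy of -47.1 kcal/mol in electronic energy between the separate, relaxed molecules of the two sides at ωB97M-V/def2-TZVP//B3LYP-D3(BJ)/def2-SVP in the gas phase.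

How much electron density passes between the two molecules? Here charges are IAO charges and bond orders are Wiberg bond orders in the IAO basis, at B3LYP-D3(BJ)/def2-SVP. By that count, partner A has given up 0.09 e of charge at the transition state, and partner B has taken up 0.09 e of charge at the transition state.

How far have the bonds come at the saddle point? For the methylene end, C9-C5 has made 33% of its change in bond order at the transition state, and for the chlorine-bearing pair, C8-C4 has made 39% of its change in bond order. Within the carbon skeleton the saddle point has C9-C6 with a bond order of 1.52, C2-C8 with a bond order of 1.42 and C6-C2 with a bond order of 1.39. The double bond of partner B appears as C5-C4 with a bond order of 1.41. The six changes go with a synchronicity of 0.91 at the transition state. On average the two forming bonds stand at 36% of their change in bond order at the transition state. That leaves the place of the saddle point on the path: the blind forecast that the transition state would be central does not hold: the saddle point is early.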